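`C[CH:6]=[C:7]=O.C1CO[CH:9]=[CH:4]C1`

Two bonds have to be made, C6-C9 and C7-C4, in the reaction `C[CH:6]=[C:7]=O.C1CO[CH:9]=[CH:4]C1>>C[C@@H:6]1[C:7](=O)[C@H:4]2CCCO[C@@H:9]12`. As drawn, from left to right, this step is a [2+2] cycloaddition of a ketene with an alkene to a cyclobutanone. In the ketene `C[CH:6]=[C:7]=O`, C7 is the central carbon, doubly bonded to C6 and to oxygen, and C6 carries a methyl group and a hydrogen. The alkene `[CH:4]1=[CH:9]OCCC1` is a six-membered cyclic enol ether with the carbon-carbon double bond between C4 and C9. C9 bears the ring oxygen and a hydrogen; C4 bears a hydrogen and a ring methylene group. C6-C7 drops to a single bond, and C4-C9 drops to a single bond. The new four-membered ring runs through C6, C7, C4 and C9 and shares C4-C9 with the six-membered ring. In it C7 is a ketone carbon, and C6, C4 and C9 are each drawn as a stereocentre bearing a hydrogen. Electronic energies in the gas phase, barriers from the separated molecules; both levels on geometries from B3LYP-D3(BJ)/def2-SVP. This step's barrier reads 22.8 kcal/mol at M06-2X/def2-TZVP and 22.3 kcal/mol at ωB97M-V/def2-TZVP, a move by -0.5 kcal/mol. Its class, 76 steps computed alike, has a median of 0.0 kcal/mol for that change, with eight of ten from -0.5 kcal/mol to +0.5 kcal/mol: this step lies at the lower edge of that span. A small median move, 0.0 kcal/mol: the allowance is what to mind; take the barrier at M06-2X/def2-TZVP of a next step computed alike and add the median of its class; the barrier at ωB97M-V/def2-TZVP should lie within 0.5 kcal/mol of that: eight of ten or more of the counted steps lay inside. With nothing added this step's barrier at M06-2X/def2-TZVP lies 0.5 kcal/mol from the one at ωB97M-V/def2-TZVP; the class's median brings it to 22.8 kcal/mol, which is 0.5 kcal/mol off: within the allowance. This step belongs to the 76 steps counted.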